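At the reactant end of the path the molecule is a chain of three carbon atoms, with a fluorine at one end and a silyl group at the other. The reaction as drawn is `F/[CH:3]=[CH:6]/[CH2:1][SiH3:4]>>F[C@H:3]([CH:6]=[CH2:1])[SiH3:4]`. C3 carries the fluorine and one hydrogen, C6 carries one hydrogen, and C1 is a methylene end that holds Si4. C3 and C6 are joined by a double bond, C6 and C1 by a single bond.

In the drawn product Si4 sits on C3, the carbon that bears the fluorine, and C1 is a methylene end again, now doubly bonded to C6. C3 carries four different groups there: fluorine, hydrogen, Si4 and C6. The fluorine stays on C3 on both sides of the arrow, Si4 keeps its three hydrogens, and the carbons stay linked in the same sequence, C3 to C6 to C1. Si4-C3 forms and Si4-C1 breaks. C6-C3 drops to a single bond and C1-C6 rises to a double bond. As drawn, from left to right, this step is a 1,3-silyl shift of an allylsilane.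

The drawing gives the two ends; what lies between them is open, and the calculation speaks to it. In what follows, energies are given in electronic energy at B3LYP-D3(BJ)/def2-SVP in the gas phase, unless something else is named, and a barrier is counted from the minimum at the reactant end of the path. Likewise, by bond order is meant the Wiberg bond order in the IAO basis.

Where does the transition state lie? The transition state comes at 52% of the stretch of the path in which the bonds change. The atoms to look at are Si4 and its two carbon partners, C3 and C1. 51% into the stretch of the path in which the bonds change, the electronic energy at B3LYP-D3(BJ)/def2-SVP in the gas phase stands at 55.7 kcal/mol above the minimum at the reactant end of the path; Si4-C3 is 2.30 Å long (bond order 0.26), Si4-C1 is 2.33 Å long (0.26). The path runs in one stage.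

How much of the change in bond order have Si4-C3 and Si4-C1 made at the transition state? The two forming and breaking bonds have made 52% of their change in bond order at the transition state, on average: by that measure (under 40% early, over 60% late) it is central; where it lies on the way, in per cent of the stretch, is another measure.

How high does the path go above the reactant? The climb comes out as a barrier of 55.7 kcal/mol in electronic energy above the minimum at the reactant end of the path at B3LYP-D3(BJ)/def2-SVP in the gas phase. Beside it stands a barrier of 53.4 kcal/mol in electronic energy above the minimum at the reactant end of the path at ωB97M-V/def2-TZVP//B3LYP-D3(BJ)/def2-SVP in the gas phase.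

The next atoms to look at are again Si4, C3 and C1. 74% into the stretch of the path in which the bonds change, the electronic energy at B3LYP-D3(BJ)/def2-SVP in the gas phase stands at 44.8 kcal/mol above the minimum at the reactant end of the path; Si4-C3 is 2.09 Å long (bond order 0.62), Si4-C1 is 2.54 Å long (0.09). At 74% of that stretch the path is not yet at its end: the energy there lies 38.1 kcal/mol above the minimum at the product end of the path. Last comes a reaction energy in electronic energy between the minima at the two ends of the path at B3LYP-D3(BJ)/def2-SVP in the gas phase that comes to 6.7 kcal/mol.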